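`COC[C:6](=[CH2:4])[CH2:2][O:3][C:9](C)=[S:8]`

The ring of atoms in which the bonds change runs O3, C2, C6, C4, S8, C9 and back to O3, and it is read off the reaction as drawn: `COC[C:6](=[CH2:4])[CH2:2][O:3][C:9](C)=[S:8]>>COC[C:6]([CH2:4][S:8][C:9](C)=[O:3])=[CH2:2]`.

As drawn, from left to right, this step is a [3,3] rearrangement of an O-allylic thiono compound to the S-allylic thiolo compound, drawn as one step.

The reactant, `[CH2:4]=[C:6](COC)[CH2:2][O:3][C:9](C)=[S:8]`, is an open-chain molecule with a thiocarbonyl group, whose carbon C9 is joined through O3 to an allyl unit made up of C2, C6 and C4. The product, `[CH2:2]=[C:6](COC)[CH2:4][S:8][C:9](C)=[O:3]`, is an open-chain isomer with a carbonyl group at C9, joined through S8 to the same three carbons. On the sulfur side of the ring, S8-C4 forms, and this is the new bond between the thiocarbonyl fragment and the allyl unit. On the oxygen side, O3-C2 breaks, and the link that held the two parts together in the reactant is gone. Within the fragment, C9-O3 rises to a double bond and S8-C9 drops to a single bond. Within the allyl unit, C2-C6 rises to a double bond and C6-C4 drops to a single bond. Beyond the ring, C6 bears a methoxymethyl group and C9 bears a methyl group. The ether oxygen of the methoxymethyl group and the methyl carbon stand outside the six reacting atoms. C2 and C4 are methylene ends, each with two hydrogens.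

Everything here is at B3LYP-D3(BJ)/def2-SVP in the gas phase, the geometries and harmonic frequencies too; for both reaction energies the reactant side's energy is taken off the product side's: a difference between the reactant and the product, each at its lowest located minimum; in this class one molecule becomes another. This step's reaction energy is -11.0 kcal/mol in electronic energy and -12.4 kcal/mol with zero-point energy: a correction of -1.4 kcal/mol. Every vibration keeps some energy even at absolute zero, its zero-point energy; no molecule is gained or lost here, so the correction reflects stiffer or softer vibrations, not more or fewer of them. Taking every class together, over 14,077 computed steps in which one molecule becomes another, none larger than 26 non-hydrogen atoms, the middle one of the corrections is 0.0 kcal/mol; four in five stay between -0.9 kcal/mol and +1.8 kcal/mol; where no class is known, nothing is added to the electronic reaction energy; keep a margin of 1.8 kcal/mol. Within the class, over 344 counted steps, the correction has its median at -0.8 kcal/mol; -1.0 kcal/mol to -0.7 kcal/mol holds four of five; this step lies under that range. The reaction energy with zero-point energy of a further step of this class is estimated by its electronic reaction energy less 0.8 kcal/mol, the margin being 0.2 kcal/mol, that range's farthest reach from its median; such a margin covers the correction alone and says nothing of how accurate either reaction energy is. On this step the coarser rule adds nothing: -11.0 kcal/mol against -12.4 kcal/mol computed, 1.4 kcal/mol apart, inside the coarser rule's margin of 1.8 kcal/mol. With the class's median instead, -11.0 kcal/mol less 0.8 kcal/mol makes -11.8 kcal/mol, 0.6 kcal/mol away from the computed -12.4 kcal/mol, outside the class's margin of 0.2 kcal/mol; on this step the class's rule is the closer of the two.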